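In `O=[C:3]1[CH2:8][C:5](C2CCC2)=[C:9](Cl)[CH2:7][O:1]1`, C5 bears a cyclobutyl group and C9 a chlorine atom, and these two carbons share the double bond of the ring. Each has a methylene neighbour: C8 on the side of C5, C7 on the side of C9. C8 is attached to the carbonyl carbon C3, and C7 to the oxygen O1, which is itself bonded to C3. The ring as drawn is six-membered, with one oxygen among its members. The step runs as `O=[C:3]1[CH2:8][C:5](C2CCC2)=[C:9](Cl)[CH2:7][O:1]1>>O=[C:3]=[O:1].Cl[C:9]([C:5](C1CCC1)=[CH2:8])=[CH2:7]`. The step drawn here, read from left to right, is a retro-hetero-Diels-Alder loss of carbon dioxide from a 3,6-dihydro-2-pyranone to a diene.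

Read from the two sides of the arrow, C8-C3 and C7-O1 break. C8-C5 and C9-C7 rise to double bonds, O1-C3 rises to a double bond, and C5-C9 drops to a single bond. The cyclobutyl group and the chlorine atom stay on C5 and C9, so they end up on neighbouring carbons of the diene.

What does it cost in energy to reach the saddle point that connects these two ends? Is that cost a single number, or does it depend on how the energy is evaluated? And how do the two ends of the path compare?

Energies are given in electronic energy at ωB97M-V/def2-TZVP//B3LYP-D3(BJ)/def2-SVP in the gas phase, unless something else is named, and a barrier is counted from the reactant at its lowest located minimum. For the climb to the saddle point, the calculation gives a 45.4 kcal/mol barrier in electronic energy above the reactant at its lowest located minimum at ωB97M-V/def2-TZVP//B3LYP-D3(BJ)/def2-SVP in the gas phase. That value is one of several for the same saddle point. The geometries stay as they are while the energy is evaluated with other methods. The barrier in electronic energy above the reactant at its lowest located minimum in the gas phase, always with the saddle point and the minima on both sides as optimised at B3LYP-D3(BJ)/def2-SVP, comes to 39.7 kcal/mol at B3LYP-D3(BJ)/def2-SVP, 38.7 kcal/mol at B3LYP-D3(BJ)/6-31G(d), 47.3 kcal/mol at M06-2X/def2-TZVP, 43.1 kcal/mol at PBE0-D3(BJ)/def2-TZVP and 45.4 kcal/mol at ωB97M-V/def2-TZVP.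

What separates each of these figures from the value belonging to the optimisation itself? In the first comparison, going from B3LYP-D3(BJ)/def2-SVP to B3LYP-D3(BJ)/6-31G(d)//B3LYP-D3(BJ)/def2-SVP, in electronic energy in the gas phase, moves the barrier, counted from the reactant at its lowest located minimum, by 1.0 kcal/mol, which counts as about the same. In the second, going from B3LYP-D3(BJ)/def2-SVP to PBE0-D3(BJ)/def2-TZVP//B3LYP-D3(BJ)/def2-SVP, in electronic energy in the gas phase, raises the barrier, counted from the reactant at its lowest located minimum, by 3.3 kcal/mol. In the third, going from B3LYP-D3(BJ)/def2-SVP to M06-2X/def2-TZVP//B3LYP-D3(BJ)/def2-SVP, in electronic energy in the gas phase, raises the barrier, counted from the reactant at its lowest located minimum, by 7.6 kcal/mol.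

What remains is the end of the path, where `O=C=O` and the diene `C=C(Cl)C(=C)C1CCC1` have replaced `O=C1CC(C2CCC2)=C(Cl)CO1`. The calculation closes the step with a reaction energy of -0.6 kcal/mol in electronic energy between the minima at the two ends of the path at B3LYP-D3(BJ)/def2-SVP in the gas phase. Beside it stands a reaction energy of -0.2 kcal/mol in electronic energy between the minima at the two ends of the path at ωB97M-V/def2-TZVP//B3LYP-D3(BJ)/def2-SVP in the gas phase.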